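In `C[N+:4](=[CH2:10])[CH-:2]/[CH:9]=[C:6](/c1ccccc1)[CH3:7]>>C[N:4]([CH3:10])/[CH:2]=[CH:9]\[C:6](c1ccccc1)=[CH2:7]`, the bond to be made is H7-C10 and the bond to be broken is H7-C7.

The step drawn here, read from left to right, is a [1,6] shift of hydrogen from a methyl group, cis to the dipole on the far carbon of the vinyl group, to the methylene end of a vinyl azomethine ylide, giving an N-methyl-1-aminodiene.

What is the starting molecule? It is a neutral molecule with two formal charges: N4 carries the positive charge and C2 the negative one. N4 bears a methyl group, a double bond to the methylene carbon C10, and a single bond to C2. C2 is bonded to C9, and C9 is doubly bonded to C6.

What sits at the two carbons that lose and gain H7? C7 is a methyl carbon on C6, and C6 also bears the phenyl group. C10 bears two hydrogens and N4.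

What is new in the product? C10 is now a methyl carbon carrying the former H7, and N4, free of formal charge, bears two methyl groups. N4-C10 drops to a single bond. C9-C2 rises to a double bond, with N4 and C6 cis across it. C6-C9 drops to a single bond, and C7-C6 rises to a double bond, which leaves C7 a methylene end.

In this class one molecule passes through the saddle point; level, geometries and harmonic frequencies: B3LYP-D3(BJ)/def2-SVP, gas phase; both barriers count from the reactant at its lowest located minimum. The energy that vibrations keep at absolute zero, the zero-point energy, differs between starting point and saddle point: that difference is added to the electronic barrier. A barrier of 4.4 kcal/mol with zero-point energy stands beside this step's electronic barrier of 6.2 kcal/mol: the correction is -1.8 kcal/mol. 127 of this class's steps give a median correction of -1.6 kcal/mol; their middle four fifths span -2.1 kcal/mol to -1.2 kcal/mol; the step told here lies inside that range. With 1.6 kcal/mol taken off, the electronic barrier met the barrier with zero-point energy within 0.5 kcal/mol in at least four of five counted steps; the same serves for a further step of the class. The rule's answer for this step is 4.6 kcal/mol, the calculated barrier 4.4 kcal/mol; they part by 0.2 kcal/mol: inside the margin.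

How often such an estimate holds was counted on some computed cases of the class; for further cases it may hold less often.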